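Which bonds between the labelled atoms have to be made and broken in `COC(=O)[C:6]1=[C:3](C=O)[C@@H:4]2O[C@H:7]1[CH:5]=[CH:2]2>>COC(=O)[C:6]#[C:3]C=O.o1[cH:4][cH:2][cH:5][cH:7]1`?

The step drawn here, read from left to right, is a retro-Diels-Alder loss of an alkyne from a 7-oxanorbornadiene to a furan.

Two bonds break: C4-C3 and C7-C6. Both are single bonds in the reactant. No bond forms between atoms that were apart in the reactant, and four further bonds change their order.

What does the reactant look like around these bonds? In `COC(=O)[C:6]1=[C:3](C=O)[C@@H:4]2O[C@H:7]1[CH:5]=[CH:2]2` a six-membered carbon ring runs through C4, C3, C6, C7, C5 and C2. An oxygen atom bridges C4 and C7, the two ring carbons that each bear a hydrogen and stand at the ends of the bridge. The ring holds two double bonds, C6-C3 and C2-C5, on opposite sides of the bridge.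

What sits at these atoms? C3 bears a formyl group and C6 bears a methyl ester group, and neither carries a hydrogen. C2 and C5 each carry one hydrogen and nothing else beyond the ring. All the substituents therefore lie on the C6-C3 side of the molecule.

What is new in the two products? In `COC(=O)[C:6]#[C:3]C=O`, C6-C3 rises to a triple bond, with the ester group on C6 and the formyl group on C3. In `[cH:5]1[cH:2][cH:4]o[cH:7]1`, the bridging oxygen and C4, C2, C5 and C7 make up a five-membered ring. Drawn in its alternating form, C4-C2 and C5-C7 rise to double bonds and C2-C5 drops to a single bond.

Geometries from B3LYP-D3(BJ)/def2-SVP; on them electronic energies in the gas phase, barriers from the reactant at its lowest located minimum.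

From B3LYP-D3(BJ)/def2-SVP to B3LYP-D3(BJ)/def2-TZVP this step's barrier goes from 33.8 kcal/mol to 31.1 kcal/mol: by -2.7 kcal/mol.

In its class, 193 steps computed alike, the same change comes to -1.6 kcal/mol in the median and to between -2.4 kcal/mol and -1.2 kcal/mol in eight of ten: this step lies under the lower end of that span.

The barrier at B3LYP-D3(BJ)/def2-SVP with the class's median added came within 0.8 kcal/mol of the barrier at B3LYP-D3(BJ)/def2-TZVP in eight of ten or more of these steps: allow for as much on a next step of the class.

For this step the sum did not come within the allowance: 32.2 kcal/mol, 1.1 kcal/mol from its barrier at B3LYP-D3(BJ)/def2-TZVP; with nothing added the two barriers lie 2.7 kcal/mol apart; this step is itself among the 193 steps counted. On the same geometries the more reliable ωB97M-V/def2-TZVP gives this step a barrier of 41.3 kcal/mol.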